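Let us begin with what the forecaster had on the board: the structures, the bonds that change, the level of theory, the medium and the question. It had no number from any calculation, neither an energy nor a distance.

Here is the step as it stands: `C[B:9](C)[C@H:6]1[CH:2]=[CH:1][C:7](c2ccccc2F)=[CH:3]1>>C[B:9](C)[C@@H:2]1[CH:6]=[CH:3][C:7](c2ccccc2F)=[CH:1]1`. Read the left side with us. The five-membered ring holds C6, C2, C1, C7 and C3, and C6 is its one saturated carbon. B9 is bonded to C6 and carries two methyl groups. C7 carries the fluorophenyl group. The ring double bonds are C2-C1 and C7-C3. On the right side, B9 is bonded to C2, the ring neighbour of C6, and the double bonds are C6-C3 and C1-C7. So B9-C6 breaks and B9-C2 forms. C6-C3 rises to a double bond, and so does C1-C7; C2-C1 drops to a single bond, and so does C7-C3.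

The step drawn here, read from left to right, is a [1,5]-sigmatropic shift of a boryl group around a cyclopentadiene ring. The two sides of this step are mirror images of one molecule, which a drawing without stereo marks does not show: the step is degenerate.

The forecaster reasoned that the electron pair of the departing bond would spread into the ring, and that the empty orbital on boron would accept density from the existing pi bond at C2. It reasoned that the group would never be a detached anion or cation. The forecaster thought the two methyl groups would slightly reduce the acceptor character of boron. The forecaster concluded that the barrier should be low but not vanishing. The forecaster reasoned that the two ends of the path would be essentially degenerate, so the transition state should be very nearly symmetric and should lie at the centre of the path. It expected both boron-carbon distances to be almost equal, each a stretched version of an ordinary single bond.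

Now to the calculation, one item at a time, with the geometry on the board ahead of any energy. The bond that has to go starts with a B9-C6 distance of 1.62 Å at the reactant end of the path. The bond that has to form ends with a B9-C2 distance of 1.61 Å at the product end of the path. Between these two structures lies a saddle point, with a single imaginary frequency of 282i cm-1.

At that saddle point the incoming bond has a B9-C2 distance of 1.79 Å at the transition state. The forecast of 1.80 Å for B9-C2 is 0.01 Å longer than the calculated value and counts as a hit. The outgoing bond has a B9-C6 distance of 1.79 Å. The forecast of 1.80 Å for B9-C6 is 0.01 Å longer than the calculated value and counts as a hit.

Distances are one way to follow the boron; bond orders are another. For these, the charges are IAO charges and the bond orders are of Wiberg's kind, in the IAO basis, at B3LYP-D3(BJ)/def2-SVP. The two boron bonds at the saddle point carry a B9-C2 bond order of 0.52 at the transition state and a B9-C6 bond order of 0.53. The ring bonds out from C6 and C2 have a C6-C3 bond order of 1.30 and a C2-C1 bond order of 1.30. The two ring bonds at C7 have a C1-C7 bond order of 1.39 and a C7-C3 bond order of 1.39.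

How does the motion over the saddle divide? B9-C2 makes up 51% of the stretching of the two forming and breaking bonds in the imaginary mode, and B9-C6 makes up 49% of the stretching of the two forming and breaking bonds in the imaginary mode.

How far along the path has each boron bond come? B9-C2 has covered 54% of the way to its product bond order at the transition state, and B9-C6 has covered 46% of the way to its product bond order. On average the two forming and breaking bonds stand at 50% of their change in bond order. The calculation adds a synchronicity of 0.92 at the transition state. The blind forecast that the transition state would be central holds: the transition state is central.

That leaves the energy, and one convention goes on the board for it: barriers are counted from the minimum at the reactant end of the path; unless something else is named they are given in electronic energy, in the gas phase, at ωB97M-V/def2-TZVP//B3LYP-D3(BJ)/def2-SVP. Between the two structures we have a reaction energy of 0.0 kcal/mol in electronic energy between the minima at the two ends of the path at ωB97M-V/def2-TZVP//B3LYP-D3(BJ)/def2-SVP in the gas phase. For the shift itself, the calculation arrives at a barrier in electronic energy above the minimum at the reactant end of the path at ωB97M-V/def2-TZVP//B3LYP-D3(BJ)/def2-SVP in the gas phase that comes to 3.5 kcal/mol. The blind forecast of 13.0 kcal/mol for the barrier in electronic energy above the minimum at the reactant end of the path at ωB97M-V/def2-TZVP//B3LYP-D3(BJ)/def2-SVP in the gas phase lies 9.5 kcal/mol over the calculated value.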